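Study notes on one step, the reaction as drawn: `[C@H]1(c2cc(c(O)cc2)F)[C@@]2(C)C(C)=CC[C@](C2)(CO1)C[OH:5].[C:2](=O)(C(C)C)[n+:6]1ccc(N2CCCC2)cc1.CC([C:3]([O-:4])=O)C>>C1[C@@]2(C[O:5][C:2](C(C)C)=O)C[C@](C(C)=CC2)([C@@H](O1)c1cc(F)c(O)cc1)C.[OH:4][C:3](=O)C(C)C.c1cc(N2CCCC2)cc[n:6]1`.

The forecaster's first thought on seeing these structures: the carboxylate should be a very strong base in the gas phase, and the pyridine should be a good leaving group once the oxygen carries alkoxide character. The forecaster expected one concerted event and no stable tetrahedral intermediate. The forecaster had the structures, the changing bonds, the method and what was asked, and no number.

For the barrier, the forecaster pictured a tight ion pair strongly stabilised by charge attraction. It reasoned that the pyrrolidino donor should stabilise the acylpyridinium and make it less electrophilic. Both effects should raise the barrier somewhat. On the other side, the forecaster judged that the primary alcohol should be reachable despite the neighbouring quaternary carbon. The isopropyl group beside C2 should get in the way only slightly. The forecaster also reasoned that the step should neutralise charge and run clearly downhill. From that balance the forecaster guessed one figure for the barrier.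

At the transition state the proton should be largely transferred, since the carboxylate's basicity in the gas phase was thought to far exceed that of a developing oxonium-like alcohol. The forecaster expected H5-O4 to be only slightly longer than a normal hydroxyl bond. C2 should be pyramidalised, and the forecaster expected C2-N6 to be clearly stretched and substantially weakened. The leaving group should be attached at that point, because the forecaster reasoned that proton transfer and oxygen attack would lead the cleavage.

The step is an acyl transfer from an acyl pyridinium ion to an alcohol, with a carboxylate taking the proton.

Reading the drawing: in the reactants the isobutyryl group sits on N6 and the substrate carries the primary hydroxyl group O5-H5. In the products that acyl group sits on O5, the isobutyrate has become the neutral acid, and the pyridine is neutral. O5-C2 forms and C2-N6 breaks, while O5-H5 breaks and H5-O4 forms.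

The source of geometries and energies is the neural network potential OrbMol v2. The potential stands in for ωB97M-V/def2-TZVPD. A small network taught on related steps at the potential's target DFT level corrected each electronic energy. Counting starts at the starting minimum, with gas-phase electronic energy; in that minimum the molecules lie together as a single complex.

Overall the step shows an energy change of -16.6 kcal/mol from start to end of the path, where the products stay together as one complex. Its climb comes out as a barrier of 5.9 kcal/mol. The blind guess of 11.0 kcal/mol for the barrier proved 5.1 kcal/mol too high. The start is one located arrangement of the partners, in one conformer, which need not be the lowest.

Now the geometry, beginning with the hydroxyl proton, which appears with O5-H5 at 1.01 Å at the path's reactant end and H5-O4 at 0.98 Å in the path's last minimum. The optimised structure between those two has O5-H5 at 1.17 Å at the saddle point and H5-O4 at 1.24 Å in the transition state. The forecast of 1.12 Å for H5-O4 lay 0.12 Å too short.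

Bond orders are Wiberg's, by GFN2-xTB. The proton's two bonds appear as O5-H5 with a bond order of 0.44 at the transition state and H5-O4 with a bond order of 0.39.

At the attacking oxygen, the calculation returns an O5-C2 length of 1.94 Å at the transition state and O5-C2 at 1.36 Å at the path's end. The bond-order count for that contact gives O5-C2 with a bond order of 0.33 at the transition state. On the carboxylate, the computed structure has C3-O4 with a bond order of 1.34.

Then the pyridine nitrogen, which appears with C2-N6 with a bond order of 0.81. Its distance to the carbonyl carbon shows C2-N6 at 1.48 Å at the path's start and C2-N6 at 1.54 Å at the transition state. The forecast of 1.80 Å for C2-N6 lay 0.26 Å too long. The electronic energies hold no zero-point energy, while a hydrogen moves in this step. At the end of this path the pyridine has left the carbon; a shallow tetrahedral adduct on the way is not ruled out at the reference level.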